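`C[C:1](C)=[N+:9](C1OCCO1)[BH3-:8]`

Look first at C1, the carbon that takes part here: it carries two methyl groups. Its double bond goes to N9, and N9 holds two further partners. One is a five-membered ring with two oxygens, joined through the ring carbon between those oxygens. The other is B8, a boron that carries H8 and two other hydrogens. N9 bears a formal plus charge and B8 a formal minus. Here is the reaction as drawn: `C[C:1](C)=[N+:9](C1OCCO1)[BH3-:8]>>C[CH:1](C)[N:9](C1OCCO1)[BH2:8]`. What changes between the two sides? Compare them atom by atom and you find the former H8 on C1 in the product, which has no formal charges. So the H8-C1 bond forms, the B8-H8 bond breaks, and C1-N9 drops to a single bond. As drawn, from left to right, this step is a hydride shift from boron to carbon in the Lewis adduct of a borane and an imine. The step starts from the Lewis adduct of the borane and the imine, and the B-N bond stays; this calculation treats that adduct alone, in the gas phase.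

Now you want energies. The saddle point and the minima on both sides were optimised at B3LYP-D3(BJ)/def2-SVP in the gas phase, and every other level is a single point on those geometries. How high is the barrier at the level of the geometries? What do the two single-point levels give for this saddle point? One convention before any number: barriers are counted from the reactant at its lowest located minimum; unless something else is named they are given in electronic energy, in the gas phase, at B3LYP-D3(BJ)/def2-SVP. Optimisation of the structures yields a barrier in electronic energy above the reactant at its lowest located minimum at B3LYP-D3(BJ)/def2-SVP in the gas phase that comes to 22.5 kcal/mol. A single point on those optimised structures brings a barrier in electronic energy above the reactant at its lowest located minimum at M06-2X/def2-TZVP//B3LYP-D3(BJ)/def2-SVP in the gas phase that comes to 21.5 kcal/mol. The other single point brings a barrier in electronic energy above the reactant at its lowest located minimum at ωB97X-D/def2-TZVP//B3LYP-D3(BJ)/def2-SVP in the gas phase that comes to 21.8 kcal/mol.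

And what about the two ends of the step, the reactant and the product? The calculation returns a -29.5 kcal/mol reaction energy in electronic energy between the separate, relaxed molecules of the two sides at B3LYP-D3(BJ)/def2-SVP in the gas phase. The first of the single points gives a -30.1 kcal/mol reaction energy in electronic energy between the separate, relaxed molecules of the two sides at M06-2X/def2-TZVP//B3LYP-D3(BJ)/def2-SVP in the gas phase. The second gives a -29.9 kcal/mol reaction energy in electronic energy between the separate, relaxed molecules of the two sides at ωB97X-D/def2-TZVP//B3LYP-D3(BJ)/def2-SVP in the gas phase.

How far apart do the barriers stand, level by level? Take the single points in the same order as before, each set against the level of the geometries. Set against B3LYP-D3(BJ)/def2-SVP, M06-2X/def2-TZVP//B3LYP-D3(BJ)/def2-SVP moves the barrier, counted from the reactant at its lowest located minimum, by 1.0 kcal/mol, which counts as about the same, both in electronic energy in the gas phase. For the remaining level, set against B3LYP-D3(BJ)/def2-SVP, ωB97X-D/def2-TZVP//B3LYP-D3(BJ)/def2-SVP moves the barrier, counted from the reactant at its lowest located minimum, by 0.7 kcal/mol, which counts as about the same, both in electronic energy in the gas phase.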